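`C[Si](C)(C)C[C@H:1]1[CH:7]=[CH:6][CH2:9][N:4]=[N:5]1`

A trimethylsilylmethyl group sits on C1, the ring carbon next to N5, in the reaction as drawn: `C[Si](C)(C)C[C@H:1]1[CH:7]=[CH:6][CH2:9][N:4]=[N:5]1>>C[Si](C)(C)C/[CH:1]=[CH:7]/[CH:6]=[CH2:9].[N:4]#[N:5]`. The step drawn here, read from left to right, is a retro-Diels-Alder loss of dinitrogen from a 3,6-dihydropyridazine to a diene. The reactant, `C[Si](C)(C)C[C@H:1]1[CH:7]=[CH:6][CH2:9][N:4]=[N:5]1`, is a six-membered ring of four carbons and two nitrogens, and its atoms run round the ring in the order C1, C7, C6, C9, N4, N5. C1 bears one hydrogen and the side chain, in which a methylene joins C1 to a silicon atom carrying three methyl groups. C1 is the one stereocentre of the molecule, and it is drawn with a defined configuration. C7 and C6 each bear one hydrogen and share the carbon-carbon double bond of the ring. C9 is a ring methylene with two hydrogens and no substituent. N4 and N5 carry no hydrogen and are joined to each other by a double bond, with C9 on the far side of N4 and C1 on the far side of N5. The azo unit is thus flanked by one substituted carbon and one unsubstituted carbon.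

Two bonds break: C1-N5 breaks, and C9-N4 breaks. No bond forms between atoms that were unconnected in the reactant. The other changes lie in bond order. C1-C7 rises to a double bond, C6-C9 rises to a double bond, and C7-C6 drops to a single bond, while N4-N5 rises to a triple bond. No bond of the side chain changes.

The products are dinitrogen, `N#N`, and the open-chain diene `[CH2:9]=[CH:6]/[CH:7]=[CH:1]/C[Si](C)(C)C`. Its new double bonds end at C1, which now bears a hydrogen and the side chain and is no longer a stereocentre, and at C9, now a methylene end. The double bond C1-C7 is drawn trans.

In this class one molecule passes through the saddle point; level, geometries and harmonic frequencies: B3LYP-D3(BJ)/def2-SVP; an ideal gas, 298.15 K, 1 atm; barriers count from the reactant at its lowest located minimum. From electronic to Gibbs free energy a barrier adds three changes: zero-point energy, thermal enthalpy, and entropy times minus the temperature. The barrier goes from 8.0 kcal/mol in electronic energy to 5.8 kcal/mol in free energy: by -2.2 kcal/mol. One molecule keeps its translation and nearly all its rotation: the entropy term alone comes to -0.8 kcal/mol. 337 reactions counted for the class: a median correction of -1.9 kcal/mol, four in five between -2.3 kcal/mol and -1.3 kcal/mol; here it lies inside that range. Among these reactions a correction of -1.9 kcal/mol brought the electronic barrier to the one in free energy, within a margin of 0.6 kcal/mol, in at least four cases in five. For this reaction the median correction gives 6.1 kcal/mol, the computed barrier 5.8 kcal/mol: a gap of 0.3 kcal/mol, inside the margin.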